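`C/[N+:7]([CH2-:1])=[CH:5]/[C:8](C)=O.CO/[CH:3]=[CH:4]/C>>CO[C@@H:3]1[CH2:1][N:7](C)[C@@H:5]([C:8](C)=O)[C@H:4]1C`

`C/[N+:7]([CH2-:1])=[CH:5]/[C:8](C)=O.C/[CH:4]=[CH:3]/C(F)(F)F>>C[N:7]1[CH2:1][C@@H:3](C(F)(F)F)[C@H:4](C)[C@@H:5]1[C:8](C)=O`

The pair shown is made of two reactions of a single class: each time, from left to right as drawn, a 1,3-dipolar cycloaddition of an azomethine ylide to an alkene.

The single change between the two reactions: the methoxy group on C3 of the methoxy member is a trifluoromethyl group in the trifluoromethyl member. On the left-hand side, each member has two molecules. One is the same ylide in both, built on the atoms C1, N7 and C5: a methylene end at C1 with a formal minus charge, N7 with a formal plus charge and a methyl group, a double bond from N7 to C5, and an acetyl group joined to C5 through C8. The other is an alkene with its double bond between C3 and C4 and a methyl group on C4. On the right-hand side, each member has one neutral molecule, a saturated five-membered ring of N7, C1, C3, C4 and C5. The right-hand side has two bonds that the left-hand side has not: C5-C4 and C1-C3. C4-C3 drops to a single bond, the double bond from N7 to C5 is a single bond on the right, and the two formal charges are gone. No atom is lost. The changed group sits directly on C3, an atom whose bonds change: on an alkene carbon on the left, and on the ring carbon joined to C1 and C4 on the right.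

At neither level is a structure relaxed again: reactants and products stand as optimised at B3LYP-D3(BJ)/def2-SVP; lower means more negative or less positive, and a lower member is named only where the two differ by more than 1.0 kcal/mol; both reaction energies are defined alike: the difference between the separate, relaxed molecules of the two sides, with the left-hand side subtracted; only the level changes; the reaction energies stay electronic and in the gas phase.

The methoxy member has a reaction energy of -46.2 kcal/mol at B3LYP-D3(BJ)/def2-SVP, the trifluoromethyl member one of -52.5 kcal/mol; the two differ by 6.3 kcal/mol, with the trifluoromethyl member the lower.

Taken at ωB97M-V/def2-TZVP, the reaction energy is -52.6 kcal/mol in the methoxy member's case and -57.2 kcal/mol in the trifluoromethyl member's: a difference of 4.6 kcal/mol, and the trifluoromethyl member lies lower.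

Run the trifluoromethyl member's reaction forwards and the methoxy member's backwards, on paper: the energy of that exchange is the trifluoromethyl member's reaction energy less the methoxy member's.

From B3LYP-D3(BJ)/def2-SVP to ωB97M-V/def2-TZVP, -6.4 kcal/mol is the shift of the methoxy member's reaction energy and -4.7 kcal/mol that of the trifluoromethyl member's; the difference was -6.3 kcal/mol and becomes -4.6 kcal/mol: a change of 1.7 kcal/mol.

Within the class (603 counted pairs from 487 reactions), the median shift of a reaction energy is 6.5 kcal/mol in size, the median change of a difference 0.8 kcal/mol; eight in ten differences change by 1.4 kcal/mol or less; 488 pairs can be ranked at B3LYP-D3(BJ)/def2-SVP, and at ωB97M-V/def2-TZVP the ranking is unchanged in 442, reversed in 2 and lost, as too close, in 44; this pair is one of the pairs counted for the class.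

For one more pair from the class, take the difference as it stands at B3LYP-D3(BJ)/def2-SVP and use that value at ωB97M-V/def2-TZVP: eight pairs out of ten stay within 1.4 kcal/mol; in 442 of the 488 ranked pairs the lower member stays the same; single reaction energies are shifted at least twice as much, 6.5 kcal/mol against 0.8 kcal/mol in the median; whether either level is right in itself, these counts do not say.

The rule, applied to this pair, misses by 1.7 kcal/mol, outside the 1.4 kcal/mol allowed; at B3LYP-D3(BJ)/def2-SVP as at ωB97M-V/def2-TZVP, the lower reaction energy belongs to the trifluoromethyl member.

How often such an estimate holds was counted on some computed cases of the class; for further cases it may hold less often.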